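Looking at `C[C:6](=[O:4])C[CH:8]([NH2:5])[C:3](C)=O` and at `[H]/[N:5]=[CH:8]/C[C:6](C)([OH:4])[C:3](C)=O`, the forecaster thought of an acetyl group that hops from one carbon to another while a hydrogen crosses from the amine to the ketone. The drawn structures say what must happen. The acetyl carbon C3 sits on C8, the carbon that also carries the amino group. C8-C3 breaks, and C3-C6 forms at the carbon of the other ketone. The amine hydrogen H5 changes hands: N5-H5 breaks and O4-H5 forms. What remains is an imine at C8 and a tertiary alcohol at C6. With labels the step reads `C[C:6](C[CH:8]([C:3](C)=O)[NH2:5])=[O:4]>>[H]/[N:5]=[CH:8]/C[C:6](C)([OH:4])[C:3](C)=O`.

The forecaster reasoned that a migrating acetyl carbon would have to be partly bonded to two carbons at once, and it expected this to be costly. It thought that the carbonyl of the moving group would do only a limited amount to steady the negative charge building on C3. The forecaster argued that the nitrogen would help by pushing electron density toward C8, and that the hydrogen bridging N5 and O4 would keep charge separation small. Four bonds changing in a single step, with the skeleton rearranging, should still cost a good deal of energy in the forecaster's view. The forecaster judged that swapping a ketone and an amine for an imine and an alcohol should leave the energy almost unchanged or slightly worse, so it expected a transition state in the middle of the path. It pictured C8-C3 as stretched but still interacting, and it expected H5 to stand about midway between nitrogen and oxygen.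

Now the optimised saddle point. The reacting atoms C3, C8, N5, H5, O4 and C6 form a ring of six, and the structure has a single imaginary frequency of 595i cm-1. The carbon-carbon bond that has to go starts with C8-C3 measuring 1.55 Å at the reactant end of the path, and the saddle point has C8-C3 measuring 2.31 Å at the transition state. On that distance, the forecast of 2.10 Å for C8-C3 was 0.21 Å too short. Its partner on the other side of the acetyl carbon shows C3-C6 measuring 2.02 Å, on the way to C3-C6 measuring 1.55 Å at the product end of the path.

The hydrogen is the next thing to look at. The amine begins with N5-H5 measuring 1.02 Å at the reactant end of the path, and at the top of the climb the calculation finds N5-H5 measuring 1.07 Å at the transition state. The forecast of 1.30 Å for N5-H5 was 0.23 Å too long. Toward the oxygen the geometry has O4-H5 measuring 1.64 Å.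

How far has each bond come? A word on terms: charges are IAO charges and bond orders are Wiberg bond orders in the IAO basis, at B3LYP-D3(BJ)/def2-SVP. For the carbon skeleton, C8-C3 has made 76% of its change in bond order at the transition state, and C3-C6 has made 47% of its change in bond order. For the hydrogen, N5-H5 has made 20% of its change in bond order, and O4-H5 has made 18% of its change in bond order. As for the sequence, along the path C8-C3 changes before N5-H5, and along the path N5-H5 and O4-H5 change together. Over the whole set, the four forming and breaking bonds have made 40% of their change in bond order on average at the transition state. Regarding the place of the saddle point on the path, the blind forecast that the transition state would be central holds: this is a central transition state.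

The charges tell where the electrons sit. Nitrogen carries -0.56 e on N5 at the reactant end of the path and -0.39 e on N5 at the transition state. Oxygen carries -0.42 e on O4 at the reactant end of the path and -0.56 e on O4 at the transition state.

That leaves the energies, and here a convention is needed: unless something else is named, an energy here is an electronic energy at M06-2X/def2-TZVP on geometries from B3LYP-D3(BJ)/def2-SVP in the gas phase, and a barrier is counted from the minimum at the reactant end of the path. From one end of the path to the other the calculation gives a 5.9 kcal/mol reaction energy in electronic energy between the minima at the two ends of the path at M06-2X/def2-TZVP//B3LYP-D3(BJ)/def2-SVP in the gas phase. For the climb itself, the geometry's own method yields a barrier of 57.3 kcal/mol in electronic energy above the minimum at the reactant end of the path at B3LYP-D3(BJ)/def2-SVP in the gas phase. A second functional with the larger basis puts it at a barrier of 64.3 kcal/mol in electronic energy above the minimum at the reactant end of the path at ωB97M-V/def2-TZVP//B3LYP-D3(BJ)/def2-SVP in the gas phase. The reference value is a barrier of 63.9 kcal/mol in electronic energy above the minimum at the reactant end of the path at M06-2X/def2-TZVP//B3LYP-D3(BJ)/def2-SVP in the gas phase. The blind forecast of 45.0 kcal/mol for the barrier in electronic energy above the minimum at the reactant end of the path at M06-2X/def2-TZVP//B3LYP-D3(BJ)/def2-SVP in the gas phase was 18.9 kcal/mol too low.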